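I start with what both paths share. The two molecules are `Clc1ccc([CH:9]=[N+:2]=[N-:7])cc1` and `C[C:5]#[CH:3]`. In the diazo molecule, C9 carries the chlorophenyl ring and one hydrogen, and it is doubly bonded to N2. N2 bears the formal plus charge. N7, at the end of the chain, bears the formal minus charge. In the alkyne, C5 and C3 are joined by a triple bond. C5 carries the methyl group, and C3 carries a hydrogen.

Now I read the ends of the chain. C9 and N7 are the atoms that must find partners, and each takes one carbon of the triple bond. Two bonds form on each path. The chain of C9, N2 and N7 closes with C5 and C3 into a ring of five atoms. The ring is built from the same five atoms on both paths. C9-N2 drops to a single bond in both products. The link between C5 and C3 is triple in the alkyne and double in both products. C9 ends as a ring carbon with four single bonds, and the formal charges are gone from the drawing.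

The fork lies in the pairing. One way is `Clc1ccc([CH:9]=[N+:2]=[N-:7])cc1.C[C:5]#[CH:3]>>C[C:5]1=[CH:3][N:7]=[N:2][C@H:9]1c1ccc(Cl)cc1`. This is the substituted carbon at carbon path. C9-C5 forms and N7-C3 forms. The carbon with the methyl group ends up bonded to C9, and the carbon with the hydrogen ends up bonded to N7. The other way is `Clc1ccc([CH:9]=[N+:2]=[N-:7])cc1.C[C:5]#[CH:3]>>C[C:5]1=[CH:3][C@H:9](c2ccc(Cl)cc2)[N:2]=[N:7]1`. This is the substituted carbon at nitrogen path. C9-C3 forms and N7-C5 forms. Here the carbon with the methyl group ends up bonded to N7.

Three things are open. How far have the new bonds come at each transition state? What barrier does each path have? Can the calculation separate the two paths?

I take the substituted carbon at carbon path now. Its reacting atoms form a ring of five atoms at the transition state. I need a measure for the new bonds. By bond order is meant the Wiberg bond order in the IAO basis, by charge the IAO charge, at B3LYP-D3(BJ)/def2-SVP. C9-C5 has covered 29% of the way to its product bond order at the transition state of the substituted carbon at carbon path, and N7-C3 has covered 27% of the way to its product bond order. At the transition state of the substituted carbon at carbon path, C9-C5 and N7-C3 are about equally far along.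

On to the substituted carbon at nitrogen path. Its transition state also has a ring of five reacting atoms, with the other pairing. C9-C3 has covered 30% of the way to its product bond order at the transition state of the substituted carbon at nitrogen path, and N7-C5 has covered 24% of the way to its product bond order.

How high is each barrier? The level is ωB97M-V/def2-TZVP//B3LYP-D3(BJ)/def2-SVP in the gas phase, the energies are given in electronic energy and a barrier is counted from the separated molecules, unless something else is named. Side by side, the barrier in electronic energy above the separated molecules at ωB97M-V/def2-TZVP//B3LYP-D3(BJ)/def2-SVP in the gas phase on the substituted carbon at nitrogen path, 17.5 kcal/mol, and that on the substituted carbon at carbon path, 18.0 kcal/mol, are about the same.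

Can I separate them? As a gap, the barrier in electronic energy above the separated molecules at ωB97M-V/def2-TZVP//B3LYP-D3(BJ)/def2-SVP in the gas phase of the substituted carbon at carbon path and that of the substituted carbon at nitrogen path lie 0.5 kcal/mol apart, which counts as about the same. The substituted carbon at nitrogen path and the substituted carbon at carbon path lie too close to name a winner.

What do the two transition states look like beside each other? I ask where they stand on the path. The transition state is early in both paths.

Next I look at C9, the carbon with the chlorophenyl ring. The charge on C9 at the transition state of the substituted carbon at nitrogen path, -0.12 e, and that at the transition state of the substituted carbon at carbon path, -0.13 e, are about the same.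

The two carbons of the triple bond come next. One optimised structure has -0.25 e on C3 at the transition state of the substituted carbon at carbon path, beside -0.04 e on C5. The rival structure has -0.25 e on C3 at the transition state of the substituted carbon at nitrogen path, beside -0.04 e on C5.

And N7, the other end of the chain? Its charge comes to -0.08 e on N7 at the transition state of the substituted carbon at carbon path, and to -0.10 e on N7 at the transition state of the substituted carbon at nitrogen path.

The two products are isomers, with the methyl group at different places on the ring. What does each path give overall? The reaction energy in electronic energy between the separate, relaxed molecules of the two sides at ωB97M-V/def2-TZVP//B3LYP-D3(BJ)/def2-SVP in the gas phase on the substituted carbon at nitrogen path, -52.7 kcal/mol, and that on the substituted carbon at carbon path, -52.3 kcal/mol, are about the same.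

One last look at the barriers. The barrier in electronic energy above the separated molecules at B3LYP-D3(BJ)/def2-SVP in the gas phase on the substituted carbon at nitrogen path, 14.1 kcal/mol, and that on the substituted carbon at carbon path, 14.5 kcal/mol, are about the same.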